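What happens to the barrier of this step when the same geometries are recomputed by a second method, and what should I allow for on the next step of its kind?

Start with what sits on the reacting atoms in `C=N[C:7](=O)[CH:4](C)[N:5]=[O:2]>>C=N[C:7](=O)/[N+:5]([O-:2])=[CH:4]\C`: C4 carries a hydrogen, a methyl group, the nitroso nitrogen N5 and the carbonyl carbon C7, and C7 also carries an imine nitrogen whose double bond runs to a methylene end.

A carbon-nitrogen bond forms, a carbon-carbon bond breaks, a carbon-nitrogen single bond becomes a double bond and a nitrogen-oxygen double bond becomes a single bond: this pattern the step shares with the other members of its class, steps that start from one molecule, all from a public data set, all recomputed alike.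

In the steps of one class the same bonds change and the same ones share an atom; the members have at most 9 non-hydrogen atoms.

The reactant, `C=N[C:7](=O)[CH:4](C)[N:5]=[O:2]`, is an open-chain nitroso compound, and N5 is bonded to C4 and to O2. The acyl carbon C7 is the atom that changes partners: C4-C7 breaks and C7-N5 forms. N5-O2 drops to a single bond, and C4-N5 rises to a double bond. At the saddle point, C4, C7 and N5 form a ring of three atoms, and O2 lies outside it. The product, `C=N[C:7](=O)/[N+:5]([O-:2])=[CH:4]\C`, is a nitrone. Its new features are the bond from N5 to the acyl carbon C7 and the double bond from N5 to C4. N5 now bears a formal positive charge, O2 bears a formal negative charge, and C4 bears a hydrogen and the methyl group.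

Barriers from the minimum at the reactant end of the path, in electronic energy, in the gas phase, on geometries optimised at B3LYP-D3(BJ)/def2-SVP.

38.0 kcal/mol at B3LYP-D3(BJ)/def2-SVP, 43.2 kcal/mol at ωB97M-V/def2-TZVP: this step's barrier moves by +5.2 kcal/mol between the two.

That move has a median of +4.0 kcal/mol in its class (33 steps computed alike) and runs from +2.6 kcal/mol to +5.7 kcal/mol in eight of ten: this step lies inside that span.

Take the barrier at B3LYP-D3(BJ)/def2-SVP of a next step computed alike and add the median of its class; the barrier at ωB97M-V/def2-TZVP should lie within 1.7 kcal/mol of that: in the class itself that held for eight of ten or more of the steps.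

Left as it stands, this step's 38.0 kcal/mol at B3LYP-D3(BJ)/def2-SVP lies 5.2 kcal/mol from its barrier at ωB97M-V/def2-TZVP; the sum with the median, 42.0 kcal/mol, is 1.2 kcal/mol off, within the allowance.

The 33 steps counted include this step.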